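Start with what is drawn. The ketene `C[C:2](C)=[C:3]=O` carries two methyl groups on C2, and C3 sits between C2 and the ketene oxygen. The partner `N[CH:4]=[O:8]` has an amino group and one hydrogen on C4, with O8 as its carbonyl oxygen. The product `C[C:2]1(C)[C:3](=O)[O:8][CH:4]1N` is a ring of four atoms made of C2, C3, O8 and C4, with the amino group still on C4 and both methyl groups still on C2. To get there, C2-C4 forms and C3-O8 forms. C2-C3 drops to a single bond, and C4-O8 drops to a single bond as well.

What would one expect from these drawings alone? The forecaster reasoned that the central carbon of a ketene is its electron-poor site and that a lone pair on O8 should attack there. It reasoned that the amino group on C4 should push electron density toward O8, and that the same donation should leave C4 a poorer target for C2. The forecaster therefore expected C3-O8 to change before C2-C4. It pictured a single path with two stages, where the oxygen attack would make up the climb and the ring would close on the way down. The forecaster thought that bonds so out of step should put the transition state in the middle of the path. On the cost, the forecaster judged that an uncatalysed addition of this kind would be demanding, and that the poor electrophilicity of C4 should add to it, while the amino group and the two methyl groups might take a little off again.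

Now to the computed path, with two conventions up front. On energies, unless something else is named, an energy here is an electronic energy at B3LYP-D3(BJ)/def2-SVP in the gas phase, and a barrier is counted from the complex of the two partners. On bonding, by bond order is meant the Wiberg bond order in the IAO basis.

The place to look at is the top of the climb, where the two new contacts can be set side by side: 34% into the stretch of the path in which the bonds change, the electronic energy at B3LYP-D3(BJ)/def2-SVP in the gas phase stands at 27.5 kcal/mol above the complex of the two partners; C2-C4 is 2.41 Å long (bond order 0.25), C3-O8 is 1.60 Å long (0.63). This is the saddle point, with the reacting atoms in a ring of four atoms. The climb to it comes out as a barrier of 27.5 kcal/mol in electronic energy above the complex of the two partners at B3LYP-D3(BJ)/def2-SVP in the gas phase. A second functional on the same geometries returns a barrier of 29.4 kcal/mol in electronic energy above the complex of the two partners at ωB97M-V/def2-TZVP//B3LYP-D3(BJ)/def2-SVP in the gas phase. Regarding the height, the blind forecast of 28.0 kcal/mol for the barrier in electronic energy above the complex of the two partners at B3LYP-D3(BJ)/def2-SVP in the gas phase lies 0.5 kcal/mol over the calculated value and counts as a hit.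

Where does that saddle point sit between the two ends? The blind forecast that the transition state would be central holds: judged by how far the bond changes have come, the transition state is central.

Past the top, the thing to watch is the carbon-carbon contact between the dimethyl carbon and the carbon bearing the amino group. Further toward the lactone, 75% into the stretch of the path in which the bonds change, the electronic energy at B3LYP-D3(BJ)/def2-SVP in the gas phase stands at 11.6 kcal/mol above the complex of the two partners; C2-C4 is 1.77 Å long (bond order 0.78), C3-O8 is 1.39 Å long (0.97).

Two questions remain. As for the sequence of the two new bonds, the blind forecast that C3-O8 would change before C2-C4 along the path has the numbers leaning in its favour: they put C3-O8 ahead, though not by enough on every measure for a firm call. On the profile as a whole, the forecast that the path would run in two stages does not hold: the path runs in one stage.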